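One new bond has to be made in `C[C:6](/[CH:8]=[CH:4]/C(=O)C(F)(F)F)=[N+:2]=[N-:9]>>C[C:6]1=[CH:8][C@H:4](C(=O)C(F)(F)F)[N:9]=[N:2]1`: C4-N9, which joins the terminal nitrogen N9 of the diazo group to C4, the alkene carbon that bears the trifluoroacetyl group. No atom pair loses its bond altogether. Along the carbon chain, C4-C8 drops to a single bond, and C8-C6 rises to a double bond; in the diazo group, C6-N2 drops to a single bond. N2 carries a formal positive charge and N9 a formal negative charge in the open chain; the drawn product carries no formal charges. C6 keeps its methyl group, and C4, bonded in the product to hydrogen, C8, N9 and the carbonyl carbon, is a stereocentre. The five atoms C6, C8, C4, N9 and N2 make up the ring of the product. As drawn, from left to right, this step is a 1,5-electrocyclisation of a vinyldiazo compound to a 3H-pyrazole.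

The saddle point and the minima on both sides were optimised at B3LYP-D3(BJ)/def2-SVP in the gas phase; every other level here is a single point on those geometries. The saddle point is s-trans: the carbonyl group on C4 has its oxygen on the side of its bond to C4 away from the double bond C4-C8. Three questions stand open. How high is the barrier to closing C4-N9? How far does that number differ from level to level? On which side of zero does the reaction energy lie at each level? The level is B3LYP-D3(BJ)/def2-SVP in the gas phase, the energies are given in electronic energy and a barrier is counted from the minimum at the reactant end of the path, unless something else is named.

Closing the ring takes a barrier of 23.4 kcal/mol in electronic energy above the minimum at the reactant end of the path at B3LYP-D3(BJ)/def2-SVP in the gas phase. With the functional kept and the basis set changed, single points on the same geometries give a barrier of 21.8 kcal/mol in electronic energy above the minimum at the reactant end of the path at B3LYP-D3(BJ)/6-31G(d)//B3LYP-D3(BJ)/def2-SVP in the gas phase. With functional and basis set both changed, the ring closure carries a barrier of 25.5 kcal/mol in electronic energy above the minimum at the reactant end of the path at ωB97X-D/def2-TZVP//B3LYP-D3(BJ)/def2-SVP in the gas phase.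

Now the reaction energies. The ring closure comes with a 2.5 kcal/mol reaction energy in electronic energy between the minima at the two ends of the path at B3LYP-D3(BJ)/def2-SVP in the gas phase. Single points on the same geometries with the changed basis set return a -0.4 kcal/mol reaction energy in electronic energy between the minima at the two ends of the path at B3LYP-D3(BJ)/6-31G(d)//B3LYP-D3(BJ)/def2-SVP in the gas phase, and those with functional and basis set changed return a -2.9 kcal/mol reaction energy in electronic energy between the minima at the two ends of the path at ωB97X-D/def2-TZVP//B3LYP-D3(BJ)/def2-SVP in the gas phase.

How large is each shift of the barrier against the level of the optimised structures? For the change of basis set, in electronic energy in the gas phase, the change from B3LYP-D3(BJ)/def2-SVP to B3LYP-D3(BJ)/6-31G(d)//B3LYP-D3(BJ)/def2-SVP lowers the barrier, counted from the minimum at the reactant end of the path, by 1.6 kcal/mol. For the change of functional and basis set, in electronic energy in the gas phase, the change from B3LYP-D3(BJ)/def2-SVP to ωB97X-D/def2-TZVP//B3LYP-D3(BJ)/def2-SVP raises the barrier, counted from the minimum at the reactant end of the path, by 2.1 kcal/mol.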